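The forecaster thought of a concerted group transfer through a compact ring the moment it saw the two structures. You have the same two molecules in front of you: partner A is `[H]/N=C/[NH:5][NH2:1]`, which bears N1, H1, N5 and H5, and partner B is `[CH2:3]=[CH2:2]`, which bears C2 and C3. Read the drawing with me. N1 is the end of the nitrogen chain and carries H1. N5 carries H5 and also a carbon that is double-bonded to a further nitrogen. What has to happen? H1 leaves N1 for C2, and H5 leaves N5 for C3. The N5-N1 bond rises to a double bond, and the C2-C3 bond drops to a single bond.

How high would you put the barrier? The forecaster reasoned that building the new nitrogen-nitrogen double bond would cost energy, while saturating the carbon-carbon double bond would release it. The forecaster thought the net result would be only moderately downhill. It argued that partner A would be a poor hydrogen donor next to diimide, with no nitrogen-nitrogen pi bond waiting to become dinitrogen. The barrier should therefore stand well above the low barrier of a diimide reduction.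

And the ring? The forecaster reasoned that N1 was the more electron-rich nitrogen. H1 should then be the more advanced hydrogen, with C2-H1 already fairly short. H5 was expected to trail, leaving C3-H5 the longer of the two. Both forming bonds should stay stretched beyond a normal carbon-hydrogen bond. The forecaster concluded that the mild driving force would put the transition state at the centre of the path.

Now open the calculation, and take its terms to begin with: energies are given in electronic energy at M06-2X/def2-TZVP//B3LYP-D3(BJ)/def2-SVP in the gas phase, unless something else is named, and a barrier is counted from the complex of the two partners. What shape does the path have? The path runs in one stage. What does the climb consist of? You pay to bend each partner and you recover something when the bent partners meet. The 61.7 kcal/mol of electronic energy to distort partner A, the 17.2 kcal/mol of electronic energy to distort partner B and the electronic interaction energy of -43.0 kcal/mol between them add up to the barrier of 35.9 kcal/mol in electronic energy above the separated molecules at B3LYP-D3(BJ)/def2-SVP in the gas phase. What of the frontier orbitals of the two partners? The gap from the HOMO of partner A to the LUMO of partner B at B3LYP-D3(BJ)/def2-SVP, 6.3 eV, is smaller than the gap from the HOMO of partner B to the LUMO of partner A at B3LYP-D3(BJ)/def2-SVP, 8.5 eV.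

Now comes the figure for the step as a whole, and the calculation arrives at a barrier in electronic energy above the complex of the two partners at M06-2X/def2-TZVP//B3LYP-D3(BJ)/def2-SVP in the gas phase that comes to 47.6 kcal/mol. The blind forecast of 35.0 kcal/mol for the barrier in electronic energy above the complex of the two partners at M06-2X/def2-TZVP//B3LYP-D3(BJ)/def2-SVP in the gas phase came out 12.6 kcal/mol too low. For the two ends of the path, next comes a 4.9 kcal/mol reaction energy in electronic energy between the minima at the two ends of the path at M06-2X/def2-TZVP//B3LYP-D3(BJ)/def2-SVP in the gas phase. The step is uphill between these minima, so the guess that it would be moderately downhill does not hold at this level.

Walk round the ring now, beginning with the carbon that receives H1. The optimised structure has a C2-H1 distance of 1.40 Å at the transition state. The forecast of 1.45 Å for C2-H1 came out 0.05 Å too long, which counts as a hit. Turn to the carbon on the other side, the one that receives H5. There the structure shows a C3-H5 distance of 1.29 Å. The forecast of 1.62 Å for C3-H5 came out 0.33 Å too long. Set the two side by side, and C2-H1 at the transition state, 1.40 Å, is longer than C3-H5, 1.29 Å. The guess that H5 would trail H1, leaving C3-H5 the longer of the two, does not hold. What of the two bonds that break? H1-N1 at the transition state, 1.26 Å, is shorter than H5-N5, 1.38 Å.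

Turn next to the bonding itself, and fix the terms: charges are IAO charges and bond orders are Wiberg bond orders in the IAO basis, at B3LYP-D3(BJ)/def2-SVP. Take the pair of new bonds: the bond order of C3-H5 at the transition state, 0.52, is larger than that of C2-H1, 0.41. Take the pair of old ones: the bond order of H1-N1 at the transition state, 0.52, is larger than that of H5-N5, 0.39. The two heavy-atom links of the ring carry a bond order of 1.35 for N5-N1 at the transition state and a bond order of 1.32 for C2-C3.

How far has each hydrogen's journey gone? On the H1 side, C2-H1 has covered 42% of the way to its product bond order, and H1-N1 has covered 43% of the way to its product bond order. On the H5 side, C3-H5 has covered 55% of the way to its product bond order, and H5-N5 has covered 56% of the way to its product bond order. Compare the two bonds around H5: at the transition state, H5-N5 and C3-H5 are about equally far along. And the ring as a whole? The four forming and breaking bonds have made 49% of their change in bond order on average at the transition state. The blind forecast that the transition state would be central holds: this is a central transition state.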